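Look at what sits on the reacting atoms in `[CH:7]#[N+:6][CH2-:1].C[C:8]([N+](=O)[O-])=[CH2:3]>>C[C@:8]1([N+](=O)[O-])[CH:7]=[N:6][CH2:1][CH2:3]1`. One partner, `[CH:7]#[N+:6][CH2-:1]`, is a three-atom chain: C7 carries one hydrogen, N6 stands in the middle with a formal plus charge, and C1 is a methylene carbon with a formal minus charge. The chain has no substituent beyond those hydrogens. The other partner, `[CH2:3]=[C:8](C)[N+](=O)[O-]`, is an alkene with two different ends. C3 is a plain methylene end with two hydrogens. C8 carries a nitro group and a methyl group and no hydrogen.

Now read across the arrow. The ends of the chain are C7 and C1, the ends of the alkene are C8 and C3, and the drawn product joins C7 to C8 and C1 to C3, so a ring closes. Walk round it in `C[C@:8]1([N+](=O)[O-])[CH:7]=[N:6][CH2:1][CH2:3]1`: C8, C7, N6, C1, C3 and back to C8, five ring atoms, four of them carbon and one nitrogen. The two new bonds are C7-C8 and C1-C3. C8-C3 drops to a single bond in the same step. The ring carries a carbon-nitrogen double bond between C7 and N6, and C7 keeps its one hydrogen. N6 and C1 bear no formal charge in the product. The nitro group and the methyl group stay on C8, which now has four different neighbours, so it is a stereocentre, and the product is drawn as one of its two mirror forms.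

How high is the barrier to this ring closure? No structure was relaxed in a solvent: each number there rests on single points at the gas-phase geometries and is set against the gas phase; energies are electronic, at B3LYP-D3(BJ)/def2-SVP, the barrier counted from the complex of the two partners; 0.5 kcal/mol or less counts as about the same. For this ring closure the calculation gives a barrier of 6.0 kcal/mol in the gas phase. In the conductor-like model acetonitrile lowers the barrier by 2.0 kcal/mol and toluene lowers it by 1.1 kcal/mol. In SMD acetonitrile lowers the barrier by 1.8 kcal/mol and toluene lowers it by 1.2 kcal/mol. For each solvent the two continuum models, the conductor-like one and SMD, give barriers within 0.5 kcal/mol of each other. Charges are IAO charges. The labelled atoms are C1, N6 and C7 of the chain and C3 and C8 of the alkene, and at them C7-C8 and C1-C3 form and C8-C3 drops to a single bond. At the transition state the labelled atoms bear 0.19 e less charge, signs aside, than at the reactant end of the path. Of every 100 steps computed alike whose labelled atoms bear over 0.10 e less charge, signs aside, at the transition state, acetonitrile in the conductor-like model lowers the barrier in 31, leaves it about the same in 36 and raises it in 33: this step is one of the 31 with the lower barrier; in SMD acetonitrile lowers this step's barrier.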